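`O=C1CC[N+:5](=[CH2:8])[N-:2]1.c1coc([C:4]#[CH:6])c1>>O=C1CC[N:5]2[CH2:8][CH:6]=[C:4](c3ccco3)[N:2]12`

`O=C1CC[N+:5](=[CH2:8])[N-:2]1.Fc1c(F)c(F)c([C:4]#[CH:6])c(F)c1F>>O=C1CC[N:5]2[CH2:8][CH:6]=[C:4](c3c(F)c(F)c(F)c(F)c3F)[N:2]12`

The two reactions shown share their class: either one, taken from left to right as drawn, is a 1,3-dipolar cycloaddition of an azomethine imine to an alkyne.

The 2-furyl member and the pentafluorophenyl member start from one and the same azomethine imine, drawn as a five-membered ring that holds a carbonyl group and two adjacent nitrogen atoms. In it, N5 carries a formal positive charge and a double bond to the exocyclic methylene carbon C8; N2, bonded to the carbonyl carbon, carries a formal negative charge. The other molecule on the left-hand side of each member is a terminal alkyne with the triple bond C6-C4: C6 carries a hydrogen, and C4 carries the group that varies. The right-hand side of each member is one uncharged bicyclic molecule, two five-membered rings that share a nitrogen-nitrogen bond. The right-hand side has two bonds that the left-hand side lacks: C8-C6 forms, and N2-C4 forms. The ring closed by them runs through N5, C8, C6, C4 and N2. C8-N5 drops to a single bond, and C6-C4 drops to a double bond; the formal charges on N5 and N2 are gone. The one group changed is the substituent on C4: a furan ring bonded through the carbon next to its oxygen in the 2-furyl member, and a benzene ring with fluorine on each of its five other carbons in the pentafluorophenyl member. On both sides of each reaction this group sits directly on C4, an atom whose bonds change: an alkyne carbon on the left-hand side, and on the right-hand side a ring carbon bonded to N2.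

Both reaction energies are defined alike: the difference between the separate, relaxed molecules of the two sides, with the left-hand side subtracted; neither the kind of energy nor the level changes: each number is an electronic reaction energy at B3LYP-D3(BJ)/def2-SVP; the structures of reactants and products were optimised once, in the gas phase, and both media use them; which member has the lower, that is the more negative, reaction energy is said only for differences above 1.0 kcal/mol.

The 2-furyl member has a reaction energy of -62.9 kcal/mol in the gas phase, the pentafluorophenyl member one of -60.8 kcal/mol: the 2-furyl member is lower in reaction energy by 2.1 kcal/mol.

Taken in a conductor-like polarizable continuum model of toluene, the reaction energy is -57.7 kcal/mol in the 2-furyl member's case and -56.3 kcal/mol in the pentafluorophenyl member's: the 2-furyl member is lower in reaction energy by 1.4 kcal/mol.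

Subtracting the 2-furyl member's reaction energy from the pentafluorophenyl member's gives the energy of a formal exchange: the pentafluorophenyl member's reaction forwards, the 2-furyl member's backwards.

The 2-furyl member's reaction energy shifts by +5.2 kcal/mol between the gas phase and the conductor-like model of toluene; the pentafluorophenyl member's shifts by +4.5 kcal/mol; the difference between the two changes by 0.7 kcal/mol, from +2.1 kcal/mol to +1.4 kcal/mol.

The count for this class covers 263 pairs built from 257 reactions: this change of medium shifts a reaction energy by 3.1 kcal/mol and the difference within a pair by 0.3 kcal/mol, median sizes; in eight pairs out of ten the difference changes by at most 0.7 kcal/mol; for the 197 pairs that can be ranked in the gas phase, the ranking in the conductor-like model of toluene is the same in 191, reversed in none and too close to call in 6; this pair is one of the pairs counted for the class.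

If a pair is a new one of this class, the difference in the conductor-like model of toluene can be put equal to the one in the gas phase, a rule that is off by 0.7 kcal/mol or less eight times out of ten; in 191 of the 197 ranked pairs the lower member stays the same; single reaction energies are shifted at least twice as much, 3.1 kcal/mol against 0.3 kcal/mol in the median; the counts compare one setting with the other and give no verdict on the continuum model.

This pair: a change of 0.7 kcal/mol in the difference, within the 0.7 kcal/mol that covers eight pairs in ten; the ranking is the same both times: the 2-furyl member lies lower in the gas phase and in the conductor-like model of toluene.

How often such an estimate holds was counted on some computed cases of the class; for further cases it may hold less often.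

On the same geometries the more reliable ωB97M-V/def2-TZVP gives gas-phase reaction energies of -60.0 kcal/mol for the 2-furyl member and -59.0 kcal/mol for the pentafluorophenyl member. By those values the two reaction energies are too close to rank. In toluene, by the same solvent shifts as above, they become -54.8 kcal/mol for the 2-furyl member and -54.5 kcal/mol for the pentafluorophenyl member, so there the two reaction energies are too close to rank.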